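`Br/[CH:2]=[CH:6]/[CH:9]=[CH2:1].Fc1ccc([CH:7]=[O:8])cc1`

The ring of reacting atoms at the saddle point has six members, C1, C9, C6, C2, O8 and C7, and the reaction as drawn is `Br/[CH:2]=[CH:6]/[CH:9]=[CH2:1].Fc1ccc([CH:7]=[O:8])cc1>>Fc1ccc([C@H:7]2[CH2:1][CH:9]=[CH:6][C@@H:2](Br)[O:8]2)cc1`. As drawn, from left to right, this step is a hetero-Diels-Alder reaction of a diene with a heterodienophile.

What has to change in that ring? Two bonds form, C1-C7 and C2-O8. C1 is the methylene end of the diene, C2 is the carbon that carries bromine, and C7 and O8 are the carbon and oxygen of the carbonyl group. C7-O8 drops to a single bond. C1-C9 drops to a single bond. C6-C2 drops to a single bond. C9-C6 rises to a double bond. The product `Fc1ccc([C@H:7]2[CH2:1][CH:9]=[CH:6][C@@H:2](Br)[O:8]2)cc1` holds a six-membered ring in which O8 links C2 and C7, with bromine on C2 and the fluorophenyl group on C7.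

Where do the structures come from? The saddle point, endo in shape, and the minima on both sides were optimised at B3LYP-D3(BJ)/def2-SVP. Every other level here is a single point on those structures.

How high is the barrier at the level of the geometry, and what is the reaction energy there? Unless something else is named, barriers are counted from the separated molecules and given in electronic energy, in the gas phase, at B3LYP-D3(BJ)/def2-SVP. The calculation gives a 21.2 kcal/mol barrier in electronic energy above the separated molecules at B3LYP-D3(BJ)/def2-SVP in the gas phase. Beside it stands a reaction energy of -25.6 kcal/mol in electronic energy between the separate, relaxed molecules of the two sides at B3LYP-D3(BJ)/def2-SVP in the gas phase.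

What does B3LYP/def2-SVP make of these structures, with the basis set unchanged? This single point carries a 31.2 kcal/mol barrier in electronic energy above the separated molecules at B3LYP/def2-SVP//B3LYP-D3(BJ)/def2-SVP in the gas phase. For the two sides, it yields a reaction energy of -14.9 kcal/mol in electronic energy between the separate, relaxed molecules of the two sides at B3LYP/def2-SVP//B3LYP-D3(BJ)/def2-SVP in the gas phase. Written as a shift, going from B3LYP-D3(BJ)/def2-SVP to B3LYP/def2-SVP//B3LYP-D3(BJ)/def2-SVP, in electronic energy in the gas phase, raises the barrier, counted from the separated molecules, by 10.0 kcal/mol.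

What does PBE0-D3(BJ)/def2-SVP make of them, again with that basis set? Its single point comes to an 18.6 kcal/mol barrier in electronic energy above the separated molecules at PBE0-D3(BJ)/def2-SVP//B3LYP-D3(BJ)/def2-SVP in the gas phase. The two sides are separated by a reaction energy of -32.9 kcal/mol in electronic energy between the separate, relaxed molecules of the two sides at PBE0-D3(BJ)/def2-SVP//B3LYP-D3(BJ)/def2-SVP in the gas phase. As a shift, going from B3LYP-D3(BJ)/def2-SVP to PBE0-D3(BJ)/def2-SVP//B3LYP-D3(BJ)/def2-SVP, in electronic energy in the gas phase, lowers the barrier, counted from the separated molecules, by 2.6 kcal/mol.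

Two levels remain, and each of them brings a new functional and a new basis set at once. What does M06-2X/def2-TZVP give? On these structures the calculation arrives at a 25.5 kcal/mol barrier in electronic energy above the separated molecules at M06-2X/def2-TZVP//B3LYP-D3(BJ)/def2-SVP in the gas phase. The two sides stand at a reaction energy of -25.7 kcal/mol in electronic energy between the separate, relaxed molecules of the two sides at M06-2X/def2-TZVP//B3LYP-D3(BJ)/def2-SVP in the gas phase. Its shift is this: going from B3LYP-D3(BJ)/def2-SVP to M06-2X/def2-TZVP//B3LYP-D3(BJ)/def2-SVP, in electronic energy in the gas phase, raises the barrier, counted from the separated molecules, by 4.3 kcal/mol.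

And ωB97M-V/def2-TZVP, the last of the five? Its single point comes to a 25.4 kcal/mol barrier in electronic energy above the separated molecules at ωB97M-V/def2-TZVP//B3LYP-D3(BJ)/def2-SVP in the gas phase. For the two sides there is a reaction energy of -25.9 kcal/mol in electronic energy between the separate, relaxed molecules of the two sides at ωB97M-V/def2-TZVP//B3LYP-D3(BJ)/def2-SVP in the gas phase. Finally, going from B3LYP-D3(BJ)/def2-SVP to ωB97M-V/def2-TZVP//B3LYP-D3(BJ)/def2-SVP, in electronic energy in the gas phase, raises the barrier, counted from the separated molecules, by 4.2 kcal/mol.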